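Start with what is drawn. The dipole `Cl[C:8]#[N+:7][O-:3]` is a chain of three reacting atoms: C8 carries a chlorine, N7 bears the formal positive charge and the terminal O3 the negative one. The alkene `CO/[CH:4]=[CH:9]/C=O` has a methoxy group on C4 and an aldehyde group on C9. In the product `CO[C@H:4]1[O:3][N:7]=[C:8](Cl)[C@@H:9]1C=O` there is a ring of five atoms. Two bonds form, C8-C9 and O3-C4. The triple bond C8-N7 drops to a double bond, and C9-C4 drops to a single bond. At the transition state the reacting atoms form a ring of five atoms, and the aldehyde's carbonyl group is s-trans to the reacting C9-C4 double bond.

How high would one put the climb from the structures alone? The forecaster reasoned that this kind of dipole is reactive and costs little to bend, and that the chlorine should make it more electrophilic still. Against that, the forecaster argued that the alkene is stabilised by the conjugation between its methoxy and aldehyde groups, and that part of this would have to be given up as the carbons pyramidalise. It reasoned further that making the oxygen bond at the methoxy carbon should be the harder kind of bond to form. For the reaction energy, the forecaster expected a strong release from turning two pi bonds into two sigma bonds, and it thought that the lost conjugation would trim it somewhat.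

A convention is needed at this point: unless something else is named, an energy here is an electronic energy at ωB97M-V/def2-TZVP on geometries from B3LYP-D3(BJ)/def2-SVP in the gas phase, and a barrier is counted from the separated molecules. For this saddle point the calculation finds an 8.4 kcal/mol barrier in electronic energy above the separated molecules at ωB97M-V/def2-TZVP//B3LYP-D3(BJ)/def2-SVP in the gas phase. On the height of the climb, the blind forecast of 11.0 kcal/mol for the barrier in electronic energy above the separated molecules at ωB97M-V/def2-TZVP//B3LYP-D3(BJ)/def2-SVP in the gas phase lies 2.6 kcal/mol over the calculated value. The blind forecast of -42.0 kcal/mol for the reaction energy in electronic energy between the separate, relaxed molecules of the two sides at ωB97M-V/def2-TZVP//B3LYP-D3(BJ)/def2-SVP in the gas phase lies 13.7 kcal/mol over the calculated value.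

That one saddle point can be quoted in several other ways. With the vibrations at rest counted in, going from electronic energy to electronic energy with zero-point energy at B3LYP-D3(BJ)/def2-SVP in the gas phase moves the barrier, counted from the separated molecules, by 0.3 kcal/mol, which counts as about the same. As for the enthalpy, going from electronic energy to enthalpy at B3LYP-D3(BJ)/def2-SVP in the gas phase moves the barrier, counted from the separated molecules, by 0.5 kcal/mol, which counts as about the same. The free energy is another matter: going from electronic energy to free energy (harmonic, 1 atm) at B3LYP-D3(BJ)/def2-SVP in the gas phase raises the barrier, counted from the separated molecules, by 13.3 kcal/mol. The result is a 21.7 kcal/mol barrier in free energy (harmonic, 1 atm) above the separated molecules at ωB97M-V/def2-TZVP//B3LYP-D3(BJ)/def2-SVP in the gas phase. Treating the softest vibrations with Grimme's recipe gives a 20.9 kcal/mol barrier in free energy (low modes after Grimme, 1 atm) above the separated molecules at ωB97M-V/def2-TZVP//B3LYP-D3(BJ)/def2-SVP in the gas phase.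

What remains is the standard state. The standard state of a free energy for dissolved species is a fixed reference concentration of one mole per litre, in place of the reference pressure used for a gas. On that footing the harmonic treatment yields a 19.8 kcal/mol barrier in free energy (harmonic, 1 M) above the separated molecules at ωB97M-V/def2-TZVP//B3LYP-D3(BJ)/def2-SVP in the gas phase.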